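In `COC(=O)[CH-:3][S@@+:9](C)[CH2:1]/[CH:2]=[CH:6]/C1CC1>>COC(=O)[C@@H:3]([S:9]C)[C@@H:6](C1CC1)[CH:2]=[CH2:1]`, two bonds are at stake as drawn: C6-C3 forms and C1-S9 breaks. C3 carries the ester group and the formal negative charge. It is bonded to S9, which carries the formal positive charge, a methyl group and the chain that starts at C1. That chain runs from C1 through C2 to C6, and C6 bears the cyclopropyl ring. Along the chain, C2-C1 rises to a double bond and C6-C2 drops to a single bond. S9 stays bonded to C3 and to its methyl group, now as a neutral sulfur.

As drawn, from left to right, this step is a [2,3]-sigmatropic rearrangement of an allylic sulfonium or ammonium ylide.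

The saddle point and the minima on both sides were optimised at B3LYP-D3(BJ)/def2-SVP, and every other level in this discussion is a single point on those structures. How high is the barrier, and what does each single point return for it? What reaction energy belongs to each level? How far does each single point stand from the value of the optimisation level?

Unless the sentence names something else, read every energy as electronic energy at B3LYP-D3(BJ)/def2-SVP in the gas phase and every barrier as measured from the minimum at the reactant end of the path.

The step as drawn faces an 8.3 kcal/mol barrier above the minimum at the reactant end of the path, in electronic energy at B3LYP-D3(BJ)/def2-SVP in the gas phase. The first single point returns an 8.2 kcal/mol barrier above the minimum at the reactant end of the path, in electronic energy at B3LYP-D3(BJ)/6-31G(d)//B3LYP-D3(BJ)/def2-SVP in the gas phase. The second returns an 11.0 kcal/mol barrier above the minimum at the reactant end of the path, in electronic energy at B3LYP-D3(BJ)/def2-TZVP//B3LYP-D3(BJ)/def2-SVP in the gas phase. A different functional and basis set enter with the third, which gives a 14.2 kcal/mol barrier above the minimum at the reactant end of the path, in electronic energy at M06-2X/6-311+G(d,p)//B3LYP-D3(BJ)/def2-SVP in the gas phase. The remaining two share one functional between them: the fourth gives a 14.8 kcal/mol barrier above the minimum at the reactant end of the path, in electronic energy at ωB97X-D/def2-SVP//B3LYP-D3(BJ)/def2-SVP in the gas phase. The fifth gives an 18.1 kcal/mol barrier above the minimum at the reactant end of the path, in electronic energy at ωB97X-D/def2-TZVP//B3LYP-D3(BJ)/def2-SVP in the gas phase.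

Now the reaction energies, taken through the same series. The step as drawn has a reaction energy of -32.2 kcal/mol between the minima at the two ends of the path, in electronic energy at B3LYP-D3(BJ)/def2-SVP in the gas phase. The first single point returns a reaction energy of -33.5 kcal/mol between the minima at the two ends of the path, in electronic energy at B3LYP-D3(BJ)/6-31G(d)//B3LYP-D3(BJ)/def2-SVP in the gas phase. The second returns a reaction energy of -27.2 kcal/mol between the minima at the two ends of the path, in electronic energy at B3LYP-D3(BJ)/def2-TZVP//B3LYP-D3(BJ)/def2-SVP in the gas phase. The third gives a reaction energy of -35.7 kcal/mol between the minima at the two ends of the path, in electronic energy at M06-2X/6-311+G(d,p)//B3LYP-D3(BJ)/def2-SVP in the gas phase. The fourth gives a reaction energy of -36.4 kcal/mol between the minima at the two ends of the path, in electronic energy at ωB97X-D/def2-SVP//B3LYP-D3(BJ)/def2-SVP in the gas phase. The fifth gives a reaction energy of -31.0 kcal/mol between the minima at the two ends of the path, in electronic energy at ωB97X-D/def2-TZVP//B3LYP-D3(BJ)/def2-SVP in the gas phase.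

That leaves the shifts of the barrier, in the same sequence of single points. For the first, going from B3LYP-D3(BJ)/def2-SVP to B3LYP-D3(BJ)/6-31G(d)//B3LYP-D3(BJ)/def2-SVP, in electronic energy in the gas phase, moves the barrier, counted from the minimum at the reactant end of the path, by 0.1 kcal/mol: the two values count as about the same. For the second, going from B3LYP-D3(BJ)/def2-SVP to B3LYP-D3(BJ)/def2-TZVP//B3LYP-D3(BJ)/def2-SVP, in electronic energy in the gas phase, raises the barrier, counted from the minimum at the reactant end of the path, by 2.7 kcal/mol. For the third, going from B3LYP-D3(BJ)/def2-SVP to M06-2X/6-311+G(d,p)//B3LYP-D3(BJ)/def2-SVP, in electronic energy in the gas phase, raises the barrier, counted from the minimum at the reactant end of the path, by 5.9 kcal/mol. For the fourth, going from B3LYP-D3(BJ)/def2-SVP to ωB97X-D/def2-SVP//B3LYP-D3(BJ)/def2-SVP, in electronic energy in the gas phase, raises the barrier, counted from the minimum at the reactant end of the path, by 6.5 kcal/mol. And for the fifth, going from B3LYP-D3(BJ)/def2-SVP to ωB97X-D/def2-TZVP//B3LYP-D3(BJ)/def2-SVP, in electronic energy in the gas phase, raises the barrier, counted from the minimum at the reactant end of the path, by 9.8 kcal/mol.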